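Here is the reaction on the board: `C[C:6](C)=[C:4]=O.C1[CH:2]=[CH:7]1>>C[C:6]1(C)[C:4](=O)[C@@H:2]2C[C@H:7]12`. As drawn, from left to right, this step is a [2+2] cycloaddition of a ketene with an alkene to a cyclobutanone. What sits at the reacting atoms? In the ketene, C6 carries two methyl groups and is double-bonded to C4, and C4 is double-bonded to oxygen. In the partner, C2 and C7 are the two alkene carbons of a three-membered ring; each bears one hydrogen, and a methylene carbon links them. Which bonds change? Two bonds form, C6-C7 and C4-C2. C6-C4 drops to a single bond, and C2-C7 drops to a single bond. What is new in the product? You get a four-membered ring of C6, C4, C2 and C7, sharing C2-C7 with the three-membered ring. C6 now bears C7 beside its two methyl groups, and C4, a ketone carbon, now bears C2. The geometries come from B3LYP-D3(BJ)/def2-SVP; the barriers, electronic energies in the gas phase, count from the separated molecules. The barrier of this step: 19.7 kcal/mol at B3LYP/def2-SVP; 14.0 kcal/mol at B3LYP-D3(BJ)/def2-SVP; the move, -5.7 kcal/mol. Among the 76 steps of its class computed alike the median move is -6.1 kcal/mol; between -7.0 kcal/mol and -5.2 kcal/mol lie eight of ten: this step lies inside that span. In eight of ten or more of these steps the class's median, added to the barrier at B3LYP/def2-SVP, gave the barrier at B3LYP-D3(BJ)/def2-SVP to within 0.9 kcal/mol: on a next step of the class computed alike allow for that much. Left as it stands, this step's 19.7 kcal/mol at B3LYP/def2-SVP lies 5.7 kcal/mol from its barrier at B3LYP-D3(BJ)/def2-SVP; once the median is added the distance is 0.4 kcal/mol (the sum: 13.6 kcal/mol): within the allowance. This step is one of the 76 steps counted.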